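The forecaster saw the two structures, the bonds that change, the level, the medium and the question; it saw no number of the calculation. Partner A is `C/[N+:6]([O-:4])=[N:1]/C(F)(F)F`, which bears N1, O4 and N6, and partner B is `[CH2:8]=[CH:9]OC`, which bears C8 and C9. What can be read off the drawings is limited. The trifluoromethyl group stands on N1, a methyl group stands on N6, and N6 also carries O4. The methoxy group stands on C9. Both N1-C8 and O4-C9 form, and the drawn product has a ring of five atoms. The drawings give no distances and no energies, so anything said about those must begin as an expectation.

The forecaster reasoned that the methoxy group would push electron density onto C8. It also reasoned that the trifluoromethyl group would make N1 strongly electrophilic. The forecaster concluded that N1-C8 should be the shorter contact at the transition state. O4-C9 was expected to stay at a greater distance. The forecaster assumed that the nitrogen-nitrogen-oxygen unit would have to give up its delocalization. It expected the trifluoromethyl group to lower the acceptor orbital of partner A. It expected the methoxy group to raise the donor orbital of partner B. The forecaster judged that this pairing would still not be fast. The forecaster pictured a central transition state with both new bonds still clearly longer than formed bonds.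

What has to be known first is whether a single saddle point connects the two ends. The path has a single stage, and its saddle point has a single imaginary frequency of 402i cm-1. How long are the new contacts there? The optimised structure has an N1-C8 distance of 2.06 Å at the transition state; the forecast of 2.08 Å for N1-C8 is 0.02 Å longer than the calculated value and counts as a hit. At the oxygen end of the ring it has an O4-C9 distance of 2.13 Å; the forecast of 2.32 Å for O4-C9 is 0.19 Å longer than the calculated value. For scale, the path ends with an N1-C8 distance of 1.47 Å at the product end of the path and an O4-C9 distance of 1.42 Å.

A distance alone cannot say how much bonding exists, so a second measure is needed. By bond order is meant the Wiberg bond order in the IAO basis, by charge the IAO charge, at B3LYP-D3(BJ)/def2-SVP. The two new contacts carry a bond order of 0.42 for N1-C8 at the transition state and a bond order of 0.32 for O4-C9. Inside the partners, the calculation has a bond order of 1.27 for N1-N6, a bond order of 1.41 for C8-C9 and a bond order of 1.23 for N6-O4. How far has each new bond come? N1-C8 stands at 43% of its change in bond order, and O4-C9 stands at 34% of its change in bond order. The two forming bonds have made 38% of their change in bond order on average, with a synchronicity of 0.87 at the transition state. The blind forecast that the transition state would be central does not hold: the saddle point is early.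

How much charge passes between the partners at that point? Partner B has given up 0.22 e of charge at the transition state, and partner A has taken up 0.22 e of charge at the transition state. Which pairing of frontier orbitals has the narrow gap? The gap from the HOMO of partner B to the LUMO of partner A at B3LYP-D3(BJ)/def2-SVP, 3.7 eV, is smaller than the gap from the HOMO of partner A to the LUMO of partner B at B3LYP-D3(BJ)/def2-SVP, 9.0 eV.

Energies need a stated convention before they can be compared. Barriers are counted from the complex of the two partners; unless something else is named they are given in free energy (low modes after Grimme, 1 M), in the gas phase, at ωB97M-V/def2-TZVP//B3LYP-D3(BJ)/def2-SVP. What must be paid to bring the partners into the geometry of the saddle point? The electronic distortion energy of partner A at B3LYP-D3(BJ)/def2-SVP in the gas phase, 26.6 kcal/mol, is larger than that of partner B, 11.0 kcal/mol. And what comes back from their contact? The answer is an electronic interaction energy of -21.4 kcal/mol between the two distorted partners at the transition state at B3LYP-D3(BJ)/def2-SVP in the gas phase. At the far end of the path stands a reaction energy of -18.3 kcal/mol in free energy (low modes after Grimme, 1 M) between the minima at the two ends of the path at ωB97M-V/def2-TZVP//B3LYP-D3(BJ)/def2-SVP in the gas phase. One question remains: how high is the climb in free energy, and how much does its height depend on the method?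

Keeping the structures of the saddle point and of the minima on both sides as B3LYP-D3(BJ)/def2-SVP gave them, the barrier in free energy (low modes after Grimme, 1 M) above the complex of the two partners in the gas phase is 25.0 kcal/mol at B3LYP-D3(BJ)/def2-SVP, 23.9 kcal/mol at B3LYP-D3(BJ)/6-31G(d), 27.4 kcal/mol at B3LYP-D3(BJ)/def2-TZVP, 26.7 kcal/mol at M06-2X/6-31G(d) and 29.7 kcal/mol at ωB97M-V/def2-TZVP. The blind forecast of 24.0 kcal/mol for the barrier in free energy (low modes after Grimme, 1 M) above the complex of the two partners at ωB97M-V/def2-TZVP//B3LYP-D3(BJ)/def2-SVP in the gas phase lies 5.7 kcal/mol under the calculated value.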